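`O=[C:4]=[C:2](F)F.COCC[C:3]#[CH:5]`

Two fluorine atoms sit on C2 of `O=[C:4]=[C:2](F)F`, and its neighbour C4 carries the oxygen. In `[CH:5]#[C:3]CCOC`, C3 carries a chain of two methylene groups that ends in a methoxy group, while C5, at the other end of the triple bond, carries a hydrogen. The step as drawn is `O=[C:4]=[C:2](F)F.COCC[C:3]#[CH:5]>>COCC[C:3]1=[CH:5][C:2](F)(F)[C:4]1=O`. Reading the two sides against each other, C2-C5 forms and C4-C3 forms. C2-C4 drops to a single bond, and C3-C5 is drawn triple on the left and double on the right. The four carbons C2, C5, C3 and C4 now make up a ring, with the oxygen still on C4 and the fluorines still on C2. The step drawn here, read from left to right, is a [2+2] cycloaddition of a ketene with an alkyne to a cyclobutenone.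

The saddle point and the minima on both sides were optimised at B3LYP-D3(BJ)/def2-SVP, and every other level here is a single point on those geometries. What has to be known before anyone quotes a barrier for this step? How high is it at the geometry's own level? What energy separates the two sides? How far does each number depend on the level that is named with it?

Energies are given in electronic energy at B3LYP-D3(BJ)/def2-SVP in the gas phase and a barrier is counted from the separated molecules, unless something else is named. The saddle point of this step lies at a 3.5 kcal/mol barrier at B3LYP-D3(BJ)/def2-SVP in the gas phase, in electronic energy, above the separated molecules. For the two sides, the calculation has a reaction energy of -74.4 kcal/mol at B3LYP-D3(BJ)/def2-SVP in the gas phase, in electronic energy, between the separate, relaxed molecules of the two sides.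

That is one level, and a sceptic asks for the next. The two remaining levels carry one functional name and differ in basis set, so they are best taken one basis set after the other. The first single point brings a 7.9 kcal/mol barrier at ωB97X-D/6-311+G(d,p)//B3LYP-D3(BJ)/def2-SVP in the gas phase, in electronic energy, above the separated molecules. Beside it stands a reaction energy of -75.8 kcal/mol at ωB97X-D/6-311+G(d,p)//B3LYP-D3(BJ)/def2-SVP in the gas phase, in electronic energy, between the separate, relaxed molecules of the two sides. What is the exact gap to the barrier at the geometry's own level? Set against B3LYP-D3(BJ)/def2-SVP, ωB97X-D/6-311+G(d,p)//B3LYP-D3(BJ)/def2-SVP raises the barrier, counted from the separated molecules, by 4.4 kcal/mol; both barriers are in electronic energy in the gas phase.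

One basis set is still open. The last single point brings a 9.3 kcal/mol barrier at ωB97X-D/def2-TZVP//B3LYP-D3(BJ)/def2-SVP in the gas phase, in electronic energy, above the separated molecules, and with it comes a reaction energy of -73.8 kcal/mol at ωB97X-D/def2-TZVP//B3LYP-D3(BJ)/def2-SVP in the gas phase, in electronic energy, between the separate, relaxed molecules of the two sides. And the gap this time? Set against B3LYP-D3(BJ)/def2-SVP, ωB97X-D/def2-TZVP//B3LYP-D3(BJ)/def2-SVP raises the barrier, counted from the separated molecules, by 5.8 kcal/mol; both barriers are in electronic energy in the gas phase.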